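The azide `N#CC[N:8]=[N+:3]=[N-:7]` carries a cyanomethyl group on N8; N3 is the central nitrogen with the formal positive charge, and N7 is the terminal nitrogen with the formal negative charge. The alkyne `[CH:5]#[C:9]CO` bears a hydroxymethyl group on C9, while C5 holds only a hydrogen. The labelled reaction is `N#CC[N:8]=[N+:3]=[N-:7].OC[C:9]#[CH:5]>>N#CC[n:8]1[n:3][n:7][c:9](CO)[cH:5]1`. In the product `N#CC[n:8]1[cH:5][c:9](CO)[n:7][n:3]1` the substituted nitrogen N8 is joined to the unsubstituted carbon C5, and the terminal nitrogen N7 is joined to the carbon C9 that bears the hydroxymethyl group. Two bonds form: N8-C5 is a new bond, and N7-C9 is a new bond. No bond of either molecule breaks. The product holds a ring of five atoms, with the cyanomethyl and hydroxymethyl groups on ring atoms that are separated by C5. At the saddle point the reacting atoms N8, N3, N7, C9 and C5 form a ring of five atoms.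

The saddle point and the minima on both sides were optimised at B3LYP-D3(BJ)/def2-SVP; each other level enters as a single point on those geometries. How high is the barrier of this step, and how does the number depend on the level that evaluates it? The convention comes before any energy: the level is B3LYP-D3(BJ)/def2-SVP in the gas phase and the energies are given in electronic energy, unless something else is named; a barrier is counted from the separated molecules.

The shifts are taken in the order of the level names, keeping the geometry's own level as the reference. Set against B3LYP-D3(BJ)/def2-SVP, B3LYP-D3(BJ)/def2-TZVP//B3LYP-D3(BJ)/def2-SVP raises the barrier, counted from the separated molecules, by 4.4 kcal/mol, both in electronic energy in the gas phase. For the remaining level, set against B3LYP-D3(BJ)/def2-SVP, M06-2X/def2-TZVP//B3LYP-D3(BJ)/def2-SVP raises the barrier, counted from the separated molecules, by 9.4 kcal/mol, both in electronic energy in the gas phase.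

The barriers themselves come next, in the same order of levels. In the calculation, on the geometries optimised at B3LYP-D3(BJ)/def2-SVP, the saddle point's and those of the minima on both sides, the barrier in electronic energy above the separated molecules in the gas phase comes to 11.2 kcal/mol at B3LYP-D3(BJ)/def2-SVP, 15.6 kcal/mol at B3LYP-D3(BJ)/def2-TZVP and 20.7 kcal/mol at M06-2X/def2-TZVP.

What does the ring closure release at each of these levels? The geometry's own level yields a reaction energy of -76.2 kcal/mol in electronic energy between the separate, relaxed molecules of the two sides at B3LYP-D3(BJ)/def2-SVP in the gas phase. The second level in the order has a reaction energy of -67.6 kcal/mol in electronic energy between the separate, relaxed molecules of the two sides at B3LYP-D3(BJ)/def2-TZVP//B3LYP-D3(BJ)/def2-SVP in the gas phase. The third comes to a reaction energy of -72.2 kcal/mol in electronic energy between the separate, relaxed molecules of the two sides at M06-2X/def2-TZVP//B3LYP-D3(BJ)/def2-SVP in the gas phase.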